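How far have the two new ring bonds come at the saddle point of the step `C[N-:3][N+:1]#[C:6]c1cccc(C#N)c1.N#CC[N:2]=[CH2:8]>>C[N:3]1[N:1]=[C:6](c2cccc(C#N)c2)[N:2](CC#N)[CH2:8]1`, and how high does that saddle point lie?

As drawn, from left to right, this step is a 1,3-dipolar cycloaddition of a nitrile imine to an imine.

Partner A is `C[N-:3][N+:1]#[C:6]c1cccc(C#N)c1`, which bears N1, N3 and C6, and partner B is `[CH2:8]=[N:2]CC#N`, which bears N2 and C8. In partner A, N3 carries a methyl group and the formal negative charge, N1 carries the formal positive charge, and C6 carries a benzene ring with a cyano group. In partner B, N2 carries a cyanomethyl group, and C8 is a methylene end.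

The drawing settles what has to change. Two bonds form, C6-N2 and N3-C8. C6-N1 drops to a double bond, and N2-C8 drops to a single bond. N1 and N3 remain joined, and a ring of five atoms closes through N1, N3, C8, N2 and C6. Two questions remain open. How wide are the reacting gaps at the saddle point, and has one new bond come further than the other?

The optimised saddle point, where the reacting atoms form a ring of five, has lengths of 2.22 Å for C6-N2 and 2.34 Å for N3-C8 at the transition state. For scale, the finished ring has C6-N2 at 1.42 Å at the product end of the path and N3-C8 at 1.46 Å.

Charges are IAO charges and bond orders are Wiberg bond orders in the IAO basis, at B3LYP-D3(BJ)/def2-SVP. The saddle point has a C6-N2 bond order of 0.23 at the transition state and an N3-C8 bond order of 0.23. The two forming bonds have made 22% of their change in bond order on average, and C6-N2 and N3-C8 are about equally far along at the transition state. The bonds already present in the partners show a C6-N1 bond order of 2.04 at the transition state, an N2-C8 bond order of 1.71 and an N3-N1 bond order of 1.45. The saddle point is early, and along the path the bonds change in one stage.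

Which partner gives electrons on the way to this point? Partner A has given up 0.07 e of charge at the transition state, and partner B has taken up 0.07 e of charge at the transition state. Across the frontier orbitals, the gap from the HOMO of partner A to the LUMO of partner B at B3LYP-D3(BJ)/def2-SVP, 5.3 eV, is smaller than the gap from the HOMO of partner B to the LUMO of partner A at B3LYP-D3(BJ)/def2-SVP, 5.6 eV.

How high is the saddle point, and where does the step end? Energies are given in free energy (low modes after Grimme, 1 atm) at B3LYP-D3(BJ)/def2-TZVP//B3LYP-D3(BJ)/def2-SVP in the gas phase and a barrier is counted from the complex of the two partners, unless something else is named. The calculation gives a barrier of 8.1 kcal/mol above the complex of the two partners, in free energy (low modes after Grimme, 1 atm) at B3LYP-D3(BJ)/def2-TZVP//B3LYP-D3(BJ)/def2-SVP in the gas phase. The step closes, in the computed profile, with a reaction energy that comes to -41.0 kcal/mol between the minima at the two ends of the path, in free energy (low modes after Grimme, 1 atm) at B3LYP-D3(BJ)/def2-TZVP//B3LYP-D3(BJ)/def2-SVP in the gas phase. For steps of this kind the more reliable ωB97M-V/def2-TZVP puts the reaction energy about 12 kcal/mol lower than B3LYP-D3(BJ)/def2-TZVP does, which would make it about -53 kcal/mol in free energy for this step.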